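`[C@@H:3]1([CH3:6])[O:1][C@H:4]([CH2:5][CH2:8][C@@H:9]1[N:2](CC#N)C)[O:7]CC#Cc1c2c(cccc2)sc1-c1ccccc1`

Look first at what hangs on the ring: a methyl C6 on C3, and the tertiary amine N2 on C9, with a methyl and a cyanomethyl arm. C4 is the acetal carbon, bonded to O1 in the ring and to O7 outside it, and O7 leads through a propargylic chain to a benzothiophene bearing a phenyl. Here is the molecule: `[C@@H:3]1([CH3:6])[O:1][C@H:4]([CH2:5][CH2:8][C@@H:9]1[N:2](CC#N)C)[O:7]CC#Cc1c2c(cccc2)sc1-c1ccccc1`

No bond forms or breaks: this is a tetrahydropyran ring passing out of its chair. The moving part is the ring itself, C3-C9-C8-C5-C4-O1, with O1 joined back to C3. Behind the structures and energies stands a neural network potential named OrbMol v2. In the chair, C6 on C3 is equatorial, N2 on C9 is axial and O7 on C4 is axial. The ring starts as a chair and ends as a twist-boat.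

The forecaster began from the plain saturated ring, where leaving the chair meant passing a crest with several torsions almost eclipsed, and took the shorter bonds and missing hydrogens at the ring oxygen as easing and tightening the ring in about equal measure. The acetal carbon C4 mattered most in that thinking: axial O7 drew full stabilising overlap from an electron pair on the ring oxygen into the antibonding orbital of the C4-O7 bond, and opening the torsion around C4-O1 was taken to weaken it at the crest. The propargylic chain was thought able to rotate and keep some of that arrangement, while the benzothiophene end lay far off and simply rode along. Against this, the forecaster saw axial N2 and O7 as a source of strain in the start, with the tertiary amine pressed against the axial hydrogen on C5, and judged that flattening would relieve part of it. Equatorial C6 sat beside axial N2, and driving the C3-C9 torsion towards eclipsing looked likely to tighten that contact, which pointed to a crest with flattening centred near C8, C5 and C4. The effects were judged to offset almost fully, with the lost overlap and the neighbouring crowding slightly outweighing the relief, and the forecaster committed to a barrier just above that of the parent ring.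

What does the ring pay to leave the chair? Barriers start from the starting minimum, as gas-phase electronic energy, where nothing else is named. It climbs to a saddle point 6.3 kcal/mol above the start in electronic energy and pays 6.7 kcal/mol as the free energy of activation at 298 K (low modes treated after Grimme). A single starting conformer stands behind the barrier. For the barrier in electronic energy the guess stood at 10.8 kcal/mol, 4.5 kcal/mol too high. The potential mimics ωB97M-V/def2-TZVPD.

How far does the ring travel? The ring's puckering amplitude goes from 0.53 Å in the chair to 0.54 Å at the top and to 0.77 Å in the twist-boat. And where does it finish? The end minus the start comes to 0.8 kcal/mol in electronic energy, and the two count as level. In free energy at 298 K, end minus start is 1.2 kcal/mol. Whether this chair is the lower of the two was not computed. The methyl, the amine and the acetal chain stay on the same ring atoms throughout. The inverted chair lies beyond this step and was left out.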